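Which bonds have to be made and broken in `CC[CH:5]=[C:2]=O.FC(F)(F)C=[C:1]=[O:6]>>CC[C@H:5]1[C:2](=O)[O:6]/[C:1]1=C\C(F)(F)F`? Two bonds form, C5-C1 and C2-O6. Nothing breaks outright: C5-C2 drops to a single bond, and C1-O6 drops to a single bond.

Now take the partners one at a time. What is `CC[CH:5]=[C:2]=O`? A ketene: C5 bears an ethyl group and a hydrogen and is doubly bonded to C2, and C2 is doubly bonded to an oxygen that takes no part in the new bonds. And `[O:6]=[C:1]=CC(F)(F)F`? A ketene as well, with C1 doubly bonded to O6 on one side and, on the other, to a carbon that bears a trifluoromethyl group and a hydrogen.

Notice which double bond of each ketene is used. The ketene with the ethyl group uses its carbon-carbon double bond, C5-C2, and the ketene with the trifluoromethyl group uses its carbon-oxygen double bond, C1-O6. The other double bond of each stays as drawn: C2 keeps its carbonyl oxygen, and C1 keeps its double bond to the carbon bearing the trifluoromethyl group.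

What do you get when C5 meets C1 and C2 meets O6? You get `CC[C@H:5]1[C:2](=O)[O:6]/[C:1]1=C\C(F)(F)F`, with a four-membered ring of C5, C2, O6 and C1. Walk round it: C5 to C2, C2 to O6, O6 to C1, C1 back to C5. O6 now links two carbons, and C2 bears the carbonyl, so the ring is a lactone. Two molecules enter, one leaves, and every atom stays on board. C5 carries the ethyl group and a hydrogen, and as drawn it is a stereocentre.

No structure was relaxed in a solvent: each number there rests on single points at the gas-phase geometries and is set against the gas phase; energies are electronic, at B3LYP-D3(BJ)/def2-SVP, the barrier counted from the complex of the two partners; 0.5 kcal/mol or less counts as about the same. This step joins C5 to C1 and C2 to O6. For that step the calculation finds a barrier of 17.6 kcal/mol in the gas phase. In the conductor-like model acetonitrile lowers the barrier by 9.1 kcal/mol and toluene lowers it by 4.9 kcal/mol. In SMD acetonitrile lowers the barrier by 9.3 kcal/mol and toluene lowers it by 4.4 kcal/mol. Which of the two continuum models is used, the conductor-like one or SMD, moves the barrier by no more than 0.5 kcal/mol for either solvent. Charges are IAO charges. The labelled atoms are C1, C2, C5 and O6 as drawn: C5-C1 and C2-O6 form at them, and C5-C2 and C1-O6 each drop to a single bond. At the transition state the labelled atoms bear 0.13 e more charge, signs aside, than at the reactant end of the path. In every 100 steps computed alike whose labelled atoms bear over 0.10 e more charge, signs aside, at the transition state, acetonitrile in the conductor-like model lowers the barrier in 64, raises it in 16 and leaves it about the same in 20: this step belongs to the 64 with the lower barrier; in SMD acetonitrile lowers this step's barrier.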